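In `CSC(=S)O[CH2:2][CH2:1][O:4][C:3](C)=[O:7]` two ester-type groups sit on neighbouring carbons. C1 is a methylene carbon bonded to O4, the single-bonded oxygen of an acetate group whose carbonyl carbon is C3 and whose carbonyl oxygen is O7. C2, the adjacent carbon, carries the oxygen of a methyl dithiocarbonate group and the hydrogen H2. The products are `[CH2:1]=[CH:2]OC(=S)SC` and `C[C:3](=[O:4])[OH:7]`, so the acetate leaves as acetic acid and takes H2 with it. Reading the drawn structures, H2-O7 forms, while H2-C2 breaks and C1-O4 breaks. C2-C1 rises to a double bond, O4-C3 rises to a double bond, and C3-O7 drops to a single bond. The reacting atoms H2, C2, C1, O4, C3 and O7 form a ring of six atoms at the transition state. How high does this saddle point lie, and from which starting point is the height counted? A convention comes before any energy: barriers are counted from the reactant at its lowest located minimum; unless something else is named they are given in electronic energy, in the gas phase, at ωB97M-V/def2-TZVP//B3LYP-D3(BJ)/def2-SVP. For the acetate elimination the calculation finds a 53.6 kcal/mol barrier in electronic energy above the reactant at its lowest located minimum at ωB97M-V/def2-TZVP//B3LYP-D3(BJ)/def2-SVP in the gas phase. A second starting point is the minimum in which the path itself ends on the reactant side, and from there the same saddle point shows a 54.7 kcal/mol barrier in electronic energy above the minimum at the reactant end of the path at ωB97M-V/def2-TZVP//B3LYP-D3(BJ)/def2-SVP in the gas phase. What do other levels give on the same geometries? Side by side, the barrier in electronic energy above the reactant at its lowest located minimum in the gas phase, always with the saddle point and the minima on both sides as optimised at B3LYP-D3(BJ)/def2-SVP, comes to 50.0 kcal/mol at B3LYP-D3(BJ)/def2-SVP, 49.0 kcal/mol at B3LYP-D3(BJ)/def2-TZVP, 55.7 kcal/mol at M06-2X/def2-TZVP, 51.4 kcal/mol at PBE0-D3(BJ)/def2-SVP and 53.6 kcal/mol at ωB97M-V/def2-TZVP. The shifts are taken against the level of the geometry. With the triple-zeta basis, set against B3LYP-D3(BJ)/def2-SVP, B3LYP-D3(BJ)/def2-TZVP//B3LYP-D3(BJ)/def2-SVP moves the barrier, counted from the reactant at its lowest located minimum, by 1.0 kcal/mol, which counts as about the same, both in electronic energy in the gas phase. For the next functional, set against B3LYP-D3(BJ)/def2-SVP, M06-2X/def2-TZVP//B3LYP-D3(BJ)/def2-SVP raises the barrier, counted from the reactant at its lowest located minimum, by 5.7 kcal/mol, both in electronic energy in the gas phase. For the remaining one, set against B3LYP-D3(BJ)/def2-SVP, PBE0-D3(BJ)/def2-SVP//B3LYP-D3(BJ)/def2-SVP raises the barrier, counted from the reactant at its lowest located minimum, by 1.4 kcal/mol, both in electronic energy in the gas phase. What does a continuum around the molecule do to the barrier? For toluene, going from the gas phase to a conductor-like polarizable continuum model of toluene at B3LYP-D3(BJ)/def2-SVP, in electronic energy, moves the barrier, counted from the reactant at its lowest located minimum, by 0.3 kcal/mol, which counts as about the same, and going from the gas phase to the SMD (solvation model based on density) continuum model of toluene at B3LYP-D3(BJ)/def2-SVP, in electronic energy, moves the barrier, counted from the reactant at its lowest located minimum, by 0.4 kcal/mol, which counts as about the same. For acetonitrile, going from the gas phase to a conductor-like polarizable continuum model of acetonitrile at B3LYP-D3(BJ)/def2-SVP, in electronic energy, moves the barrier, counted from the reactant at its lowest located minimum, by 0.6 kcal/mol, which counts as about the same, and going from the gas phase to the SMD (solvation model based on density) continuum model of acetonitrile at B3LYP-D3(BJ)/def2-SVP, in electronic energy, moves the barrier, counted from the reactant at its lowest located minimum, by 0.9 kcal/mol, which counts as about the same.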